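Let us put the step on the board and read it from left to right: `C[C:1]1(C)[CH:8]=[CH:5][CH:4]=[C:6](c2ccc(C#N)cc2)[S:9]1>>C[C:1](C)=[CH:8]/[CH:5]=[CH:4]\[C:6](c1ccc(C#N)cc1)=[S:9]`. As drawn, from left to right, this step is a six-electron ring opening of a 2H-thiopyran, in which the bond from sulfur to the saturated ring carbon breaks, to an open-chain thiocarbonyl compound with a cis middle double bond.

The forecaster reasoned at once that the open chain should lie above the closed ring. The forecaster judged the new thiocarbonyl to be a weak bond to gain. In the forecaster's view the loss of cyclic conjugation would also add to the cost, but that was a mistake: with C1 saturated, the ring has no cyclic conjugation to lose.

Now we look at the ends of the bond that breaks. The ring holds one sulfur and five carbons. S9 sits between C1 and C6. C1 carries two methyl groups, and C6 carries an aryl ring with a para cyano group.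

The forecaster reasoned that the methyl groups would stabilise the character developing at C1. The forecaster mistakenly thought the aryl ring would spread the electron density gathering around S9, though resonance cannot carry a negative charge from S9 into a group on C6. On the forecaster's reasoning both groups should ease the opening, but it expected that help to stay limited.

The forecaster concluded that a step climbing to a less stable product should reach a transition state resembling that product. It expected a late transition state here, and it expected S9-C1 to be stretched past a normal single bond at that point. The forecaster guessed the barrier from the cost of the weak thiocarbonyl, softened by the two groups.

We turn to the calculation and begin with the energies. Unless something else is named, an energy here is an electronic energy at B3LYP-D3(BJ)/def2-SVP in the gas phase, and a barrier is counted from the reactant at its lowest located minimum. On the right-hand side of the board we note a reaction energy in electronic energy between the separate, relaxed molecules of the two sides at B3LYP-D3(BJ)/def2-SVP in the gas phase that comes to 12.5 kcal/mol. For the climb to the saddle point, the calculation gives a barrier of 23.6 kcal/mol in electronic energy above the reactant at its lowest located minimum at B3LYP-D3(BJ)/def2-SVP in the gas phase. The blind forecast of 27.0 kcal/mol for the barrier in electronic energy above the reactant at its lowest located minimum at B3LYP-D3(BJ)/def2-SVP in the gas phase lies 3.4 kcal/mol over the calculated value.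

Next comes the bond that breaks. We write down an S9-C1 distance of 1.86 Å at the reactant end of the path, and beside it an S9-C1 distance of 2.64 Å at the transition state. The forecast of 2.35 Å for S9-C1 is 0.29 Å shorter than the calculated value.

What does the saddle point look like, bond by bond? Charges are IAO charges and bond orders are Wiberg bond orders in the IAO basis. On the board go a bond order of 0.28 for S9-C1 at the transition state, a bond order of 1.47 for S9-C6 and a bond order of 1.45 for C1-C8. Along the chain we add a bond order of 1.44 for C5-C4, a bond order of 1.37 for C8-C5 and a bond order of 1.34 for C4-C6.

We also want the two ends of the breaking bond in charges. Sulfur has a charge of 0.14 e on S9 at the reactant end of the path and a charge of -0.09 e on S9 at the transition state. The saturated ring carbon has a charge of 0.00 e on C1 at the reactant end of the path and a charge of 0.14 e on C1 at the transition state.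

How far has the breaking bond come? S9-C1 has covered 73% of the way to its product bond order. Along the path the bonds change in one stage. The blind forecast that the transition state would be late holds: the transition state is late. On the same geometries the more reliable ωB97M-V/def2-TZVP gives this step a barrier of 31.3 kcal/mol and a reaction energy of +19.1 kcal/mol.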